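`O=c1o[cH:9][c:8](-c2ccccc2)[cH:3][cH:1]1.FC(F)[C:5]#[CH:7]`

What does one difluoromethyl group on C5 do to this cycloaddition? Begin with the drawing: `O=c1o[cH:9][c:8](-c2ccccc2)[cH:3][cH:1]1.FC(F)[C:5]#[CH:7]>>O=C1O[C@@H:9]2[C:8](c3ccccc3)=[CH:3][C@H:1]1[C:5](C(F)F)=[CH:7]2`. Read it atom by atom. The ring of `O=c1[cH:1][cH:3][c:8](-c2ccccc2)[cH:9]o1` has six atoms, with the carbonyl carbon next to C1, the ring oxygen on C9 and a phenyl group on C8. The alkyne `[CH:7]#[C:5]C(F)F` offers C5 and C7, and you can see at once which two bonds form: C1-C5 and C9-C7. C1 and C9 are then linked by three bridges of two atoms each: the ester group, the pair C3 and C8, and the pair C5 and C7. C3-C8 rises to a double bond, C1-C3 and C8-C9 become single bonds, and C5-C7 drops from a triple to a double bond. Now the comparison partner: `[CH:5]#[CH:7]`, the same reaction with hydrogen on C5. Where does the change sit, then? Directly on an atom that gains a bond.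

You have three questions to carry along. Does the barrier move? Does C1-C5, the bond at the carbon that carries the group, look different at the transition state from C9-C7, the bond at the other alkyne carbon? And where does each reaction end?

Start with the barrier, and with the terms we count it in. The level is ωB97M-V/def2-TZVP//B3LYP-D3(BJ)/def2-SVP in the gas phase and the energies are given in electronic energy, unless something else is named; a barrier is counted from the separated molecules. In the calculation, from the hydrogen member to the difluoromethyl member the barrier in electronic energy above the separated molecules at ωB97M-V/def2-TZVP//B3LYP-D3(BJ)/def2-SVP in the gas phase goes down by 3.2 kcal/mol, from 21.4 kcal/mol to 18.2 kcal/mol.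

Next, the transition states. Where on the path does each one stand? The transition state is early in both members. Before we go bond by bond, you need one convention: the bond orders are of Wiberg's kind, in the IAO basis, at B3LYP-D3(BJ)/def2-SVP. Look at the difluoromethyl member, with its group on C5. C9-C7 at the transition state of the difluoromethyl member, 2.15 Å, is shorter than C1-C5, 2.34 Å. Now the hydrogen member, with the same two bonds. C1-C5 at the transition state of the hydrogen member, 2.31 Å, is longer than C9-C7, 2.15 Å. How do the two members line up, bond for bond? The two members are about the same in the C1-C5 distance, the C9-C7 distance, the share of its change in bond order that C1-C5 has made and the share of its change in bond order that C9-C7 has made, all at the transition state.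

Now go to the end of the path, the two products with their three bridges. The reaction energy in electronic energy between the separate, relaxed molecules of the two sides at ωB97M-V/def2-TZVP//B3LYP-D3(BJ)/def2-SVP in the gas phase for the difluoromethyl member, -46.2 kcal/mol, is lower than that for the hydrogen member, -41.7 kcal/mol.

Last question of the lecture: what do the barriers look like at the level used for the geometries? The barrier in electronic energy above the separated molecules at B3LYP-D3(BJ)/def2-SVP in the gas phase for the hydrogen member, 17.6 kcal/mol, is higher than that for the difluoromethyl member, 14.0 kcal/mol.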